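Which groups sit on the reacting atoms of `O=C[C@H:6]1[CH2:4][CH:3]=[N:5]1>>O=C/[CH:6]=[N:5]\[CH:3]=[CH2:4]`? C6 bears a formyl group and one hydrogen, and as drawn it is a stereocentre. Its neighbour C4 is a methylene carbon with two hydrogens. C3 bears one hydrogen. N5 bears neither hydrogen nor substituent, and its two neighbours are C3 and C6. The formyl carbon and its oxygen carry no labels, and no bond of theirs changes.

As drawn, from left to right, this step is a four-electron ring opening of a 1-azetine.

What is the reactant? `O=C[C@H:6]1[CH2:4][CH:3]=[N:5]1` is a four-membered ring of three carbons and one nitrogen. In ring order the atoms are C3, C4, C6 and N5. The one double bond of the ring joins N5 to C3, and the formyl group stands outside the ring, on C6.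

Which bond is lost? C4-C6 breaks, and it is the one bond that breaks in this step. The ring opens there. No bond forms between atoms that are apart in the reactant: the other three pairs of ring neighbours stay bonded on both sides of the arrow.

Which of those three bonds change as drawn? All three do. C3-N5 drops to a single bond. N5-C6 rises to a double bond. C4-C3 rises to a double bond.

What does each end of the new molecule bear? `[CH2:4]=[CH:3]/[N:5]=[CH:6]\C=O` is an open chain with the formyl group at one end, on C6, and the methylene carbon C4 at the other. C6 now bears the formyl group, one hydrogen and its double bond to N5, and it is no stereocentre. As drawn, the formyl carbon and C3 stand on the same side of N5-C6.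

Counted from the reactant at its lowest located minimum; in this class one molecule passes through the saddle point; all at B3LYP-D3(BJ)/def2-SVP, geometries and harmonic frequencies too, as an ideal gas at 298.15 K and 1 atm. A Gibbs free energy of activation adds to the electronic barrier the changes in zero-point energy, thermal enthalpy and, times minus the temperature, entropy. 26.1 kcal/mol in electronic energy, 25.3 kcal/mol in free energy: a correction of -0.8 kcal/mol. Over 329 counted reactions of the class: a median of -1.6 kcal/mol, -2.4 kcal/mol to -1.1 kcal/mol for four in five; here it lies over that range. What to try on a further reaction of the class: take off 1.6 kcal/mol, allow a margin of 0.8 kcal/mol; at least four cases in five stayed inside that. For this reaction the median correction gives 24.5 kcal/mol, the computed barrier 25.3 kcal/mol: a gap of 0.8 kcal/mol, inside the margin; the margin is the longer of that range's two sides from the median, so a reaction beyond the end nearer the median can still lie inside it.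

How often such an estimate holds was counted on some computed cases of the class; for further cases it may hold less often.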